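`C[C:6]#[N+:1][S-:8].C[C:3]1=[CH:7]CCC1=O>>C[C:6]1=[N:1][S:8][C@@:3]2(C)C(=O)CC[C@@H:7]12`

`C[C:6]#[N+:1][S-:8].CO[C:3]1=[CH:7]CCC1=O>>CO[C@@:3]12C(=O)CC[C@@H:7]1[C:6](C)=[N:1][S:8]2`

One class holds both reactions shown: taken from left to right as drawn, either one is a 1,3-dipolar cycloaddition of a nitrile sulfide to an alkene.

One group separates the two reactions: the methyl member carries a methyl group where the methoxy member carries a methoxy group, bonded through its oxygen. The left-hand side of each reaction holds two molecules. One is the same in both members: the nitrile sulfide, with a methyl group on C6 that both members share, a triple bond C6-N1, a formal positive charge on N1 and a formal negative charge on S8. The other is a five-membered cyclic ketone with one double bond in its ring. That double bond joins C7, which bears a hydrogen, to C3, the ring atom next to the carbonyl carbon. The right-hand side of each reaction is one neutral molecule with two fused five-membered rings. It has two bonds that the left-hand side lacks: C6-C7 and S8-C3. No bond breaks. C7-C3 drops to a single bond, C6-N1 is double, and the formal charges are gone. The new ring runs through C6, N1, S8, C3 and C7 and shares C7-C3 with the ketone ring. The changed group sits on C3 on both sides, directly on an atom whose bonds change: on the left on a doubly bonded ring carbon, on the right on a carbon bonded to S8, C7 and the carbonyl carbon.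

Neither the kind of energy nor the level changes: each number is an electronic reaction energy at B3LYP-D3(BJ)/def2-SVP; the four numbers rest on the structures optimised in the gas phase; right-hand side less left-hand side, taken between the separate, relaxed molecules of the two sides: that is either member's reaction energy; two reaction energies within 1.0 kcal/mol of each other are too close to call; otherwise the more negative one is named as the lower. Taken in the gas phase, the reaction energy is -38.1 kcal/mol in the methyl member's case and -38.2 kcal/mol in the methoxy member's, 0.1 kcal/mol from each other: no lower member is named. In a conductor-like polarizable continuum model of acetonitrile the reaction energy of the methyl member is -34.0 kcal/mol and that of the methoxy member -31.9 kcal/mol, so that the methyl member lies 2.1 kcal/mol lower. On paper, the methoxy member's reaction forwards and the methyl member's backwards add up to an exchange, whose energy is the methoxy member's reaction energy less the methyl member's. The methyl member's reaction energy shifts by +4.1 kcal/mol between the gas phase and the conductor-like model of acetonitrile; the methoxy member's shifts by +6.3 kcal/mol; that takes the difference from -0.1 kcal/mol to +2.1 kcal/mol: a change of 2.2 kcal/mol. From 621 reactions of this class 1,131 pairs were formed and counted: by size, reaction energies shift by 2.7 kcal/mol in the median and differences change by 0.8 kcal/mol; eight in ten differences change by no more than 1.6 kcal/mol; of 879 pairs with a lower member in the gas phase, that member is still the lower in the conductor-like model of acetonitrile in 811, the other one in 2, and the call is too close in 66; the pairs counted for the class include this pair. If a further pair from the class is to be judged, carry the difference in the gas phase over unchanged; eight times out of ten the difference in the conductor-like model of acetonitrile lies within 1.6 kcal/mol of that; in 811 of the 879 ranked pairs the lower member stays the same; single reaction energies are shifted at least twice as much, 2.7 kcal/mol against 0.8 kcal/mol in the median; what is measured is the change of medium, not the error of the continuum model. This pair's own difference changes by 2.2 kcal/mol between the two settings, outside the rule's 1.6 kcal/mol; in the gas phase no lower member can be named, while in the conductor-like model of acetonitrile the methyl member lies lower.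

How often such an estimate holds was counted on some computed cases of the class; for further cases it may hold less often.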